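Where between reactants and product does the saddle point of this step lie? The step as drawn is `FC(F)(F)[C:3]([CH:7]=[CH2:6])=[CH2:9].CCC(=O)/[CH:5]=[CH:1]/C>>CCC(=O)[C@H:5]1[CH2:6][CH:7]=[C:3](C(F)(F)F)[CH2:9][C@@H:1]1C`. As drawn, from left to right, this step is a Diels-Alder reaction. Partner A is `[CH2:6]=[CH:7][C:3](=[CH2:9])C(F)(F)F`, which bears C3, C6, C7 and C9, and partner B is `C/[CH:1]=[CH:5]/C(=O)CC`, which bears C1 and C5.

Read from the labels, partner A is a chain of four carbons, C9, C3, C7 and C6, with double bonds at C3-C9 and C6-C7 and the trifluoromethyl group on C3. Partner B has its double bond at C5-C1, with the propanoyl group on C5 and a methyl group on C1. In the product C6-C5 and C9-C1 are new bonds, so a six-membered ring closes through C1, C5, C6, C7, C3 and C9. C3-C9, C6-C7 and C5-C1 each drop to a single bond, and C7-C3 rises to a double bond. The ends of the two new bonds are unlike: C5 carries the carbonyl group, C1 the methyl group, and C3 stands next to C9 and two bonds from C6. Do the new bonds arise in a single passage, and which of them has come further at the saddle point?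

A first question concerns the orbitals: which HOMO and LUMO pair stands closer in energy? In the calculation, the gap from the HOMO of partner B to the LUMO of partner A at B3LYP-D3(BJ)/def2-SVP, 5.2 eV, is smaller than the gap from the HOMO of partner A to the LUMO of partner B at B3LYP-D3(BJ)/def2-SVP, 5.8 eV.

Now the path. The path runs in one stage. The transition state found is exo, with the propanoyl carbonyl group s-cis to the C5-C1 double bond, and its reacting atoms form a ring of six atoms. How long are the new bonds there? The optimised structure has 2.42 Å for C6-C5 and 2.09 Å for C9-C1 at the transition state. The path ends with C6-C5 at 1.56 Å at the product end of the path and C9-C1 at 1.55 Å.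

Lengths are one measure of progress, and bond orders are another. By bond order is meant the Wiberg bond order in the IAO basis, by charge the IAO charge, at B3LYP-D3(BJ)/def2-SVP. The bond order of C9-C1 at the transition state, 0.43, is larger than that of C6-C5, 0.29. C6-C5 has covered 30% of the way to its product bond order at the transition state, and C9-C1 has covered 44% of the way to its product bond order. What of the bonds that shift between double and single? The saddle point carries a C7-C3 bond order of 1.33, a C6-C7 bond order of 1.57 and a C3-C9 bond order of 1.42, and partner B contributes a C5-C1 bond order of 1.42. The two forming bonds have made 37% of their change in bond order on average, and the saddle point is early.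

How high is the climb to this point? Unless something else is named, an energy here is an electronic energy with zero-point energy at ωB97M-V/def2-TZVP on geometries from B3LYP-D3(BJ)/def2-SVP in the gas phase and a barrier is counted from the separated molecules. On the geometries optimised at B3LYP-D3(BJ)/def2-SVP, the saddle point's and those of the minima on both sides, the barrier in electronic energy with zero-point energy above the separated molecules in the gas phase comes to 10.7 kcal/mol at B3LYP-D3(BJ)/def2-SVP, 21.6 kcal/mol at B3LYP/6-31G(d), 10.3 kcal/mol at B3LYP-D3(BJ)/6-31G(d), 13.1 kcal/mol at M06-2X/6-31G(d) and 17.6 kcal/mol at ωB97M-V/def2-TZVP. What does a continuum medium do to that climb? At B3LYP-D3(BJ)/def2-SVP, in electronic energy, the SMD (solvation model based on density) continuum model of acetonitrile in place of the gas phase raises the barrier, counted from the separated molecules, by 1.1 kcal/mol.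

Where does the step end? The calculation closes it with a -42.9 kcal/mol reaction energy at ωB97M-V/def2-TZVP//B3LYP-D3(BJ)/def2-SVP in the gas phase, in electronic energy with zero-point energy, between the separate, relaxed molecules of the two sides.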